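`CC(C)C[C@@H:1]([CH:5]=[CH2:8])[O:7][C:4]#[N:6]`

N6-C8 has to be made and O7-C1 has to be broken in this reaction: `CC(C)C[C@@H:1]([CH:5]=[CH2:8])[O:7][C:4]#[N:6]>>CC(C)C/[CH:1]=[CH:5]\[CH2:8][N:6]=[C:4]=[O:7]`. As drawn, from left to right, this step is a [3,3]-sigmatropic rearrangement of an allylic cyanate or thiocyanate to an isocyanate or isothiocyanate. The reactant, `[CH2:8]=[CH:5][C@H:1](CC(C)C)[O:7][C:4]#[N:6]`, is an open chain with no ring anywhere. Its C1 is a stereocentre as drawn and carries four different groups: a hydrogen, an isobutyl group, the vinyl group made of C5 and C8, and the oxygen O7. O7 is joined to C4, and C4 is tied to N6 by a triple bond, so the cyano group is bound through its carbon to the oxygen. C8 is a terminal methylene carbon, double-bonded to C5 and bearing two hydrogens. N6 is bonded to C4 alone and carries no other group. The isobutyl group stands on C1, outside the reacting atoms, and none of its bonds changes. At the saddle point the reacting atoms form a ring of six atoms, running C1, C5, C8, N6, C4, O7. N6-C8 forms and O7-C1 breaks across that ring. Along its other bonds, C4-O7 rises to a double bond, N6-C4 drops to a double bond, C1-C5 rises to a double bond, and C5-C8 drops to a single bond. The product, `CC(C)C/[CH:1]=[CH:5]\[CH2:8][N:6]=[C:4]=[O:7]`, has a new double bond between C1 and C5, drawn cis, with the isobutyl group on C1 and C8 on C5. C1 is no longer a stereocentre. C8 now bears N6, and the chain ends in the isocyanate group made of N6, C4 and O7. Geometries from B3LYP-D3(BJ)/def2-SVP; on them electronic energies in the gas phase, barriers from the reactant at its lowest located minimum. Between B3LYP-D3(BJ)/def2-SVP and B3LYP-D3(BJ)/def2-TZVP this step's barrier moves by -2.0 kcal/mol: from 15.1 kcal/mol to 13.1 kcal/mol. Of its class 165 steps are computed alike: for them that move has a median of -2.1 kcal/mol, and eight of ten lie between -2.6 kcal/mol and -0.8 kcal/mol: this step lies inside that span. The barrier at B3LYP-D3(BJ)/def2-SVP with the class's median added came within 1.3 kcal/mol of the barrier at B3LYP-D3(BJ)/def2-TZVP in eight of ten or more of these steps: allow for as much on a next step of the class. For this step too the sum came within the allowance: 13.0 kcal/mol, 0.1 kcal/mol from its barrier at B3LYP-D3(BJ)/def2-TZVP.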